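`CC(=O)[CH:7]=[N+:8]=[N-:5].FC(F)(F)[C:1]#[CH:9]`

Let us start with the ring in which the bonds change. At the transition state the reacting atoms C7, N8, N5, C1 and C9 form a ring of five. On the board we have the diazo compound `CC(=O)[CH:7]=[N+:8]=[N-:5]` and the alkyne `FC(F)(F)[C:1]#[CH:9]`. C7 carries the acetyl group, and C1 carries the trifluoromethyl group. Two bonds form: C7-C9 is a new bond, and N5-C1 closes the ring. The double bond C7-N8 drops to a single bond, and the triple bond C1-C9 drops to a double bond. That brings us to `CC(=O)[C@@H:7]1[N:8]=[N:5][C:1](C(F)(F)F)=[CH:9]1`.

Now we ask what we mean when we say "the barrier" of this step. How high is it in each kind of energy? And from which starting point do we count?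

We need a convention before any number goes on the board: barriers are counted from the separated molecules; unless something else is named they are given in electronic energy, in the gas phase, at ωB97M-V/def2-TZVP//B3LYP-D3(BJ)/def2-SVP. For the saddle point the calculation finds a barrier in electronic energy above the separated molecules at ωB97M-V/def2-TZVP//B3LYP-D3(BJ)/def2-SVP in the gas phase that comes to 14.0 kcal/mol.

We walk through the kinds of energy one at a time. With the vibrations at rest we have a barrier in electronic energy with zero-point energy above the separated molecules at ωB97M-V/def2-TZVP//B3LYP-D3(BJ)/def2-SVP in the gas phase that comes to 14.9 kcal/mol. Next comes a barrier in enthalpy above the separated molecules at ωB97M-V/def2-TZVP//B3LYP-D3(BJ)/def2-SVP in the gas phase that comes to 14.5 kcal/mol.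

Then the free energy. The free energy of activation is the difference in free energy between the transition state and the chosen starting point, and it is the quantity that enters the rate constant. For our step it is a barrier in free energy (harmonic, 1 atm) above the separated molecules at ωB97M-V/def2-TZVP//B3LYP-D3(BJ)/def2-SVP in the gas phase that comes to 26.4 kcal/mol. How do the softest vibrations count? Treated in the other way, they leave us with a barrier in free energy (low modes after Grimme, 1 atm) above the separated molecules at ωB97M-V/def2-TZVP//B3LYP-D3(BJ)/def2-SVP in the gas phase that comes to 27.5 kcal/mol. Which standard state do we write beside it? Changing that one as well, we get a barrier in free energy (low modes after Grimme, 1 M) above the separated molecules at ωB97M-V/def2-TZVP//B3LYP-D3(BJ)/def2-SVP in the gas phase that comes to 25.6 kcal/mol.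

So far every number on the board has the two molecules apart as its zero. The two partners also form a complex, and that is a second starting point. Counting from there, we write down a barrier in electronic energy above the complex of the two partners at ωB97M-V/def2-TZVP//B3LYP-D3(BJ)/def2-SVP in the gas phase that comes to 19.2 kcal/mol. In free energy the same zero yields a barrier in free energy (harmonic, 1 atm) above the complex of the two partners at ωB97M-V/def2-TZVP//B3LYP-D3(BJ)/def2-SVP in the gas phase that comes to 21.2 kcal/mol. How wide is the gap between the two zeros at the level of the geometry itself? There, counted from the complex of the two partners the barrier in electronic energy at B3LYP-D3(BJ)/def2-SVP in the gas phase is 6.9 kcal/mol higher than counted from the separated molecules. The depth of the complex is no sharp number here: in a double-zeta basis close partners borrow each other's basis functions, and that lowers both the complex and the transition state by a few kcal/mol against the separated molecules.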